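`CC(=O)c1cc[c:3]([O:1]/[C:5](C)=[N:8]/C)cc1`

Two bonds are the business here, C3-N8 and C3-O1, in the reaction `CC(=O)c1cc[c:3]([O:1]/[C:5](C)=[N:8]/C)cc1>>CC(=O)c1cc[c:3]([N:8](C)[C:5](C)=[O:1])cc1`. The step drawn here, read from left to right, is a Chapman rearrangement. On the left stands an aryl imidate, `C/[N:8]=[C:5](\C)[O:1][c:3]1ccc(C(C)=O)cc1`: the benzene ring carbon C3 carries O1, and O1 is tied to C5, which has a carbon-nitrogen double bond to N8. A methyl group sits on C5 and another on N8. Across the six-membered ring from C3, in the para position, sits an acetyl group. On the right stands a tertiary amide, `CC(=O)c1cc[c:3]([N:8](C)[C:5](C)=[O:1])cc1`: C3 carries N8, and N8 is tied to the carbonyl carbon C5, with O1 as the carbonyl oxygen. The new bond is C3-N8, which joins the ring carbon to nitrogen. C3-O1 is lost, and the ring has no link to oxygen on the product side. O1-C5 rises to a double bond, and C5-N8 drops to a single bond. N8 has two bonded neighbours on the left and three on the right, while O1 has two on the left and one on the right. At C3 the count of neighbours stands at three on each side, with N8 in the place of O1.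

A reaction energy here is the product side's energy less the reactant side's, taken between the reactant and the product, each at its lowest located minimum; the class is one in which one molecule becomes another; geometries, harmonic frequencies and energies are all computed at B3LYP-D3(BJ)/def2-SVP in the gas phase; each species counts as an ideal gas at 1 atm, 298.15 K. A correction of +1.2 kcal/mol leads from this step's reaction energy of -20.2 kcal/mol in electronic energy to -19.0 kcal/mol in free energy. The entropy term alone comes to +0.6 kcal/mol: as many molecules leave as entered, and what changes is mostly vibration; zero-point energy and thermal enthalpy make up the other +0.6 kcal/mol of the correction. Whatever the class, over 14,077 computed steps in which one molecule becomes another, the largest with 26 non-hydrogen atoms, the corrections centre on a median of 0.0 kcal/mol, with four in five between -1.7 kcal/mol and +2.8 kcal/mol; where no class is known, nothing is added to the electronic reaction energy; keep a margin of 2.8 kcal/mol. In this class by itself 151 steps are counted: a median correction of +1.0 kcal/mol, with four in five from +0.4 kcal/mol to +1.9 kcal/mol; this step lies inside that range. On a further step of the class the estimate of the reaction energy in free energy is its electronic reaction energy plus 1.0 kcal/mol, give or take 0.9 kcal/mol, as far as that range reaches from the median; the margins told here describe the correction's spread, not the reaction energy's accuracy. This step by the coarser rule: -20.2 kcal/mol unchanged, against -19.0 kcal/mol from the calculation, a gap of 1.2 kcal/mol, inside that rule's margin of 2.8 kcal/mol. By the class's rule the estimate is -20.2 kcal/mol plus 1.0 kcal/mol, or -19.2 kcal/mol: a gap of 0.2 kcal/mol to the computed -19.0 kcal/mol, inside that rule's margin of 0.9 kcal/mol; the nearer estimate is the class's.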